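`CC(C)/[CH:3]=[S+:4]/[O-:5].C[C:7]#[C:1]Br>>CC(C)[C@@H:3]1[S:4][O:5][C:7](C)=[C:1]1Br`

`Clc1ccc(/[CH:3]=[S+:4]/[O-:5])cc1.C[C:7]#[C:1]Br>>C[C:7]1=[C:1](Br)[C@@H:3](c2ccc(Cl)cc2)[S:4][O:5]1`

Each of the two reactions drawn here, read from left to right, is a 1,3-dipolar cycloaddition of a sulfine (a thiocarbonyl oxide) to an alkyne.

The single change between the two structures is the group on C3: an isopropyl group in the isopropyl member, a 4-chlorophenyl group in the 4-chlorophenyl member. This group sits directly on C3, an atom that gains a bond in the reaction. In each sulfine, the chain C3, S4, O5 has C3 bearing one hydrogen and the varied group, a double bond from C3 to the positively charged S4, and the negative charge on O5. The alkyne partner is the same in both members: its triple bond C1-C7 carries bromine on C1 and a methyl group on C7. Two bonds form in each member, C3-C1 and O5-C7, and no drawn bond breaks. C3-S4 drops to a single bond, and C1-C7 drops to a double bond. The formal charges on S4 and O5 are gone in the drawn products. Each product is a neutral five-membered ring, running C3, S4, O5, C7, C1, with a double bond between C7 and C1. Bromine stays on C1 and the methyl group on C7, while C3 holds one hydrogen and the varied group.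

Which barrier is the lower is said only for gaps over 1.0 kcal/mol; all barriers here are electronic energies in the gas phase; both members' barriers are counted from the separated molecules; the geometries come from B3LYP-D3(BJ)/def2-SVP for both levels. At B3LYP-D3(BJ)/def2-SVP one finds a barrier of 9.5 kcal/mol for the isopropyl member and of 8.3 kcal/mol for the 4-chlorophenyl member: the 4-chlorophenyl member has the lower one, by 1.2 kcal/mol. The isopropyl member's barrier stands at 20.1 kcal/mol and the 4-chlorophenyl member's at 17.8 kcal/mol at ωB97M-V/def2-TZVP; between the two lies a gap of 2.3 kcal/mol, the 4-chlorophenyl member being the lower. The isopropyl member's barrier moves by +10.6 kcal/mol from B3LYP-D3(BJ)/def2-SVP to ωB97M-V/def2-TZVP, the 4-chlorophenyl member's by +9.5 kcal/mol; with its sign, as the 4-chlorophenyl member's barrier less the isopropyl member's, the gap reads -1.2 kcal/mol and then -2.3 kcal/mol: a move of 1.1 kcal/mol. For the 562 pairs counted in this class, which 457 reactions make up, the same change of level moves a barrier by 10.3 kcal/mol in the median and a pair's gap by 0.5 kcal/mol, sizes without sign; eight of ten gaps move by 1.1 kcal/mol or less; 276 of the pairs have a gap that is called at B3LYP-D3(BJ)/def2-SVP: at ωB97M-V/def2-TZVP the order is kept in 214 of these, turned round in none and too close to call in 62; this pair is one of those counted. Where a further pair of the class comes in, take the gap at B3LYP-D3(BJ)/def2-SVP as the estimate of the gap at ωB97M-V/def2-TZVP, usually to within 1.1 kcal/mol; against a gap's 0.5 kcal/mol, a barrier's own median move is 10.3 kcal/mol: twice as much or more; these numbers are on the change of level alone, not on how true either level is. Here the gap moves by 1.1 kcal/mol and so lies within the 1.1 kcal/mol that eight of ten keep; the 4-chlorophenyl member has the lower barrier at B3LYP-D3(BJ)/def2-SVP and at ωB97M-V/def2-TZVP alike: the order holds.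

How often such an estimate holds was counted on some computed cases of the class; for further cases it may hold less often.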